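What sits at the reacting atoms can be read off the drawing: `CO[C:1](=[S:2])[O:5][c:7]1ccc(COC(C)=O)cc1>>CO[C:1]([S:2][c:7]1ccc(COC(C)=O)cc1)=[O:5]`. As drawn, from left to right, this step is a 1,3 shift of an aryl group from oxygen to sulfur in O-aryl thiono compounds.

What is the reactant? It is a derivative of carbonic acid in which sulfur replaces one oxygen. Its central carbon, C1, carries a methoxy group, a double bond to S2 and a single bond to O5. The second partner of O5 is C7, a carbon of a six-membered benzene ring.

What else does that ring carry? The position para to C7 bears a methylene carbon, and this is bound to the oxygen of an acetate ester. The four remaining ring positions bear hydrogen.

What is the product? It is an isomer of the reactant, and C1 is now a carbonyl carbon. C1 bears the methoxy group, a double bond to O5 and a single bond to S2. S2 links C1 to the ring at C7.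

Which bonds are new and which are gone? C7-S2 forms, giving a new bond between a ring carbon and sulfur. C7-O5 breaks. O5-C1 rises to a double bond, and C1-S2 drops to a single bond.

What does this do to the partners of each reacting atom? S2 has one partner in the reactant and two in the product, C1 and C7. O5 has two partners in the reactant, C1 and C7, and one in the product, C1. C7 keeps its two ring neighbours, and its third partner is oxygen on one side and sulfur on the other. Neither side has a formal charge.

By reaction energy is meant the difference between the reactant and the product, each at its lowest located minimum; the comparison is of electronic energies in the gas phase; the two levels differ in how the energy is computed, not in the structures: the geometries are those of B3LYP-D3(BJ)/def2-SVP.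

This step's reaction energy reads -13.3 kcal/mol at M06-2X/def2-TZVP and -14.6 kcal/mol at ωB97M-V/def2-TZVP; the shift is -1.3 kcal/mol.

Among the 253 steps counted for this class, the same change of level shifts the reaction energy by -1.2 kcal/mol in the median, by -1.5 kcal/mol to -1.1 kcal/mol in eight of ten; among those counted, this step lies inside that span.

On a further step of the class, the estimate of the reaction energy at ωB97M-V/def2-TZVP is the value at M06-2X/def2-TZVP less 1.2 kcal/mol, with a margin of 0.3 kcal/mol (how far that span reaches from its median); the margin is on the shift between the two levels alone, not on how accurate either level is.

For this step the rule yields -13.3 kcal/mol less 1.2 kcal/mol, that is -14.5 kcal/mol, where ωB97M-V/def2-TZVP gives -14.6 kcal/mol; the difference, 0.1 kcal/mol, is inside the margin; without the median shift the two values lie 1.3 kcal/mol apart.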